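A forecaster looking at this step has the drawn structures and the bonds that change. It has no energy, no length and no charge from the calculation. The step as drawn is `c1cc(oc1CNc1c(=O)n2c(C(C)(C)C[C@H]2C(NCc2ccc(/C(=N\[H])N)cc2)=O)[c:5]([Cl:7])n1)C.c1ccn[n-:8]1>>C(c1oc(cc1)C)Nc1c(n2[C@H](C(=O)NCc3ccc(cc3)/C(=N\[H])N)CC(C)(c2[c:5](n1)-[n:8]1cccn1)C)=O.[Cl-:7]`. The drawing shows an attack of an anionic nucleophile at an aromatic carbon that bears a halogen. In the substrate, C5 is a ring carbon bonded to Cl7 and to a ring nitrogen. The pyrazolide carries its formal negative charge on N8. C5-N8 forms and C5-Cl7 breaks, and chloride is the second product.

The forecaster reasoned that the ring nitrogen beside C5 could take up negative charge. It reasoned that the lactam carbonyl would help more remotely. The forecaster judged the ring to be activated only in part, since the amino group across it should push electron density in. The forecaster assumed that chloride would be a good leaving group and that pyrazolide would be a soft, delocalized anion. The forecaster concluded that one concerted displacement should occur, with both partners substantially bound to the ring carbon at the saddle point. The forecaster pictured the anion held at the acidic amidine, amide or amino hydrogens before attack. The forecaster argued that giving up part of that hold should raise the barrier, while nearby hydrogens could support the delocalized charge at the saddle point. The forecaster expected a roughly balanced transition state, with the carbon-chlorine bond stretched and the carbon-nitrogen bond clearly longer than in the product.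

Structures and energies were obtained with OrbMol v2, which is a neural network potential. Barriers start from the partners' complex, as gas-phase electronic energy, except where stated. For the overall step the computation gives a reaction energy of -28.9 kcal/mol between the two end minima, where the products stay together as one complex. The climb itself is a barrier that comes to 27.3 kcal/mol. The blind forecast of 18.0 kcal/mol for the barrier lay 9.3 kcal/mol too low. The path was traced from one initial conformer.

GFN2-xTB yielded both the charges and the Wiberg bond orders. In the balance of charge between the two partners, the pyrazolide has given up charge at the saddle point and the substrate has taken up charge at the transition state. The optimised structure has C5-N8 with a bond order of 0.53 at the transition state and C5-Cl7 with a bond order of 0.85. On the nitrogen side, the computed geometry has a C5-N8 separation of 1.42 Å at the product end and a C5-N8 distance of 1.79 Å at the saddle point. The forecast of 1.85 Å for C5-N8 turned out 0.06 Å too long. On the chlorine side, the calculation places a C5-Cl7 distance of 1.74 Å at the path's start beside C5-Cl7 of length 1.83 Å at the transition state. The forecast of 2.10 Å for C5-Cl7 ended up 0.27 Å too long. The potential approximates ωB97M-V in def2-TZVPD. To agree with DFT on steps of this kind, the energy of the saddle point was lowered by three tenths of a kcal/mol.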